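`FC(F)(F)[C:7]#[N+:5][O-:3].C[C:6](C)=[N:8]CC#N>>C[C:6]1(C)[O:3][N:5]=[C:7](C(F)(F)F)[N:8]1CC#N`

`FC(F)(F)[C:7]#[N+:5][O-:3].C[C:6](C)=[N:8]C(F)(F)F>>C[C:6]1(C)[O:3][N:5]=[C:7](C(F)(F)F)[N:8]1C(F)(F)F`

Each of the two reactions drawn here, read from left to right, is a 1,3-dipolar cycloaddition of a nitrile oxide to an imine.

The cyanomethyl member and the trifluoromethyl member start from one and the same nitrile oxide. In this molecule, O3 is bonded to N5, and N5 carries a triple bond to C7, which bears a trifluoromethyl group of its own. O3 holds a formal negative charge and N5 a formal positive charge. The imine partners share their carbon end as well: C6 carries two methyl groups and a double bond to N8. In each member two bonds form, C7-N8 and O3-C6, and no bond breaks as drawn. C7-N5 drops to a double bond and N8-C6 drops to a single bond.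

The one group that is changed is the substituent on N8. In the cyanomethyl member this is a methylene carbon that bears a cyano group; in the trifluoromethyl member it is a carbon that bears three fluorine atoms. In each case that carbon is bonded directly to N8, so the changed group sits on an atom that takes up a new bond.

Each product is a neutral five-membered ring of one oxygen, two nitrogen and two carbon atoms. The ring runs through O3, N5, C7, N8 and C6, with its one double bond between N5 and C7 and with both methyl groups on C6.

The numbers compared are barriers at B3LYP-D3(BJ)/def2-SVP in the gas phase; each structure is optimised at B3LYP-D3(BJ)/def2-SVP, and the harmonic frequencies are computed on it at the same level; which barrier is the lower is said only for gaps over 1.0 kcal/mol; both members' barriers are counted from the separated molecules; for the free energies every molecule counts as an ideal gas at 1 atm and 298.15 K; two freely moving molecules have become one body at the saddle point, which trades translation and rotation for vibration, and the free energy counts this trade where the electronic energy does not.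

For the cyanomethyl member the barrier in electronic energy is 2.2 kcal/mol, for the trifluoromethyl member it is 6.4 kcal/mol; the cyanomethyl member's is the lower by 4.2 kcal/mol.

The cyanomethyl member's barrier stands at 17.5 kcal/mol and the trifluoromethyl member's at 21.1 kcal/mol in free energy; between the two lies a gap of 3.6 kcal/mol, the cyanomethyl member being the lower.

The change from electronic energy to free energy moves the cyanomethyl member's barrier by +15.3 kcal/mol and the trifluoromethyl member's by +14.7 kcal/mol; taken as the trifluoromethyl member's barrier less the cyanomethyl member's, the gap is +4.2 kcal/mol in electronic energy and +3.6 kcal/mol in free energy, a move of 0.6 kcal/mol.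

Among 70 counted pairs that 61 reactions of the class form, a single barrier moves by a median of 13.1 kcal/mol, the gap of a pair by a median of 0.8 kcal/mol, signs left aside; eight of ten gaps keep within 1.5 kcal/mol; among the 59 pairs with a called gap in electronic energy the order is the same in free energy for 46, the other way round for none and too close to call for 13; the count holds this pair too.

When a further pair of the class is taken up, the gap in electronic energy stands for the gap in free energy, give or take 1.5 kcal/mol in eight cases of ten; a single barrier is another matter: its median move, 13.1 kcal/mol, is at least twice the gap's, 0.8 kcal/mol; these numbers are on the change of the kind of energy alone, not on how true the harmonic treatment is.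

Here the gap moves by 0.6 kcal/mol and so lies within the 1.5 kcal/mol that eight of ten keep; the order of the two holds, with the cyanomethyl member the lower in electronic energy as in free energy.

How often such an estimate holds was counted on some computed cases of the class; for further cases it may hold less often.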